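Take the drawing and read off which groups sit on the reacting atoms: `CS[C:4](=[S:7])[O:3][C@@H:5](C)[CH2:1]Cc1cccnc1>>CS[C:4]([SH:7])=[O:3].C/[CH:5]=[CH:1]\Cc1cccnc1`. The step drawn here, read from left to right, is a Chugaev elimination.

What is the molecule on the left? `CS[C:4](=[S:7])[O:3][C@@H:5](C)[CH2:1]Cc1cccnc1` is a xanthate ester. Its C4 carries a methylthio group, a double bond to S7 and a single bond to O3. And on the far side of O3? There stands C5, a stereocentre with a methyl group and one hydrogen, bonded to C1. C1 is a methylene carbon, H1 is one of its two hydrogens, and its remaining bond runs to a second methylene group, which carries a pyridine ring.

What stands on the right? Two separate molecules. One is `CSC(=O)S`, a small sulfur compound with a carbonyl group, a methylthio group and a thiol end. The other is `C/[CH:5]=[CH:1]\Cc1cccnc1`, an alkene drawn with its methyl group on C5 and its pyridine-bearing methylene group on C1, both on the same side of the double bond.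

Which bonds are gone? C5-O3 breaks, which parts the two molecules, and H1-C1 breaks. Which bond is new? H1-S7 forms, as H1 passes from C1 to S7. C1-C5 rises to a double bond, O3-C4 rises to a double bond, and C4-S7 drops to a single bond. The reacting atoms C1, H1, S7, C4, O3 and C5 form a ring of six atoms at the transition state.

The geometries come from B3LYP-D3(BJ)/def2-SVP and stay the same at both levels; each reaction energy is taken between the separate, relaxed molecules of the two sides; all energies are electronic energies in the gas phase. The reaction energy of this step is 20.4 kcal/mol at B3LYP-D3(BJ)/def2-SVP, 16.9 kcal/mol at ωB97M-V/def2-TZVP, a shift of -3.5 kcal/mol. In this class, with 224 steps counted, the median shift is -2.2 kcal/mol, with eight of ten between -3.4 kcal/mol and -0.6 kcal/mol; this step is among those counted and lies under that span. On a further step of the class, the estimate of the reaction energy at ωB97M-V/def2-TZVP is the value at B3LYP-D3(BJ)/def2-SVP less 2.2 kcal/mol, allowing 1.6 kcal/mol (how far that span reaches from its median); it is the shift's spread that the margin measures: how near either level comes to the true value is another matter; 1.6 kcal/mol of margin on a median of 2.2 kcal/mol is more than half: what carries to a further step is the direction of the shift more than its size. This step by the rule: 20.4 kcal/mol less 2.2 kcal/mol comes to 18.2 kcal/mol; the calculation at ωB97M-V/def2-TZVP has 16.9 kcal/mol; the difference, 1.3 kcal/mol, is inside the margin; without the median shift the two values lie 3.5 kcal/mol apart; since the margin is the span's longer side, a step beyond the end nearer the median can still lie inside it.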